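`CC[B:1](CC)[CH2:2]/[CH:3]=[CH:9]/c1ccco1>>CC[B:1](CC)[C@H:9](c1ccco1)[CH:3]=[CH2:2]`

`CC[B:1](CC)[CH2:2]/[CH:3]=[CH:9]/OC(F)(F)F>>CC[B:1](CC)[C@@H:9](OC(F)(F)F)[CH:3]=[CH2:2]`

The two reactions drawn here belong to one class: read from left to right, each is a 1,3-borotropic shift of an allylboron compound.

One group separates the two structures: C9 carries a 2-furyl ring in the 2-furyl member and a trifluoromethoxy group in the trifluoromethoxy member. Every other atom of the two drawings is the same. Each reactant is an allyl diethylborane: boron atom B1 bears two ethyl groups and the methylene carbon C2, C2 is joined to C3, and C3 is joined by a trans double bond to C9. The 2-furyl ring is a five-membered ring with one oxygen atom. It is attached to C9 through the ring carbon next to that oxygen. The trifluoromethoxy group is attached to C9 through its oxygen atom, whose other partner is a carbon bearing three fluorines. In both members the B1-C9 bond forms and the B1-C2 bond breaks, while C2-C3 rises to a double bond and C3-C9 drops to a single bond. The varied group thus sits directly on a reacting atom, C9, the atom that gains the bond to boron. Each product is a diethylborane in which B1 is bonded to C9, a stereogenic carbon bearing one hydrogen, the varied group and a vinyl group made up of C3 and the terminal methylene C2.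

No lower barrier is named where the two lie within 1.0 kcal/mol; the barriers are told in electronic energy, in the gas phase; no structure is optimised anew for either level: the geometries are those of B3LYP-D3(BJ)/def2-SVP; a barrier means, for both members, the height above the reactant at its lowest located minimum. At B3LYP/def2-SVP, the 2-furyl member has a barrier of 19.4 kcal/mol and the trifluoromethoxy member one of 16.7 kcal/mol, a gap of 2.7 kcal/mol with the trifluoromethoxy member as the lower. The 2-furyl member comes to a barrier of 15.2 kcal/mol at B3LYP-D3(BJ)/def2-SVP, the trifluoromethoxy member to one of 14.5 kcal/mol: the two lie 0.7 kcal/mol apart, too close to call. With the change of level the 2-furyl member's barrier moves by -4.2 kcal/mol and the trifluoromethoxy member's by -2.2 kcal/mol; taken as the trifluoromethoxy member's barrier less the 2-furyl member's, the gap is -2.7 kcal/mol at B3LYP/def2-SVP and -0.7 kcal/mol at B3LYP-D3(BJ)/def2-SVP, a move of 2.0 kcal/mol. With 90 pairs of 91 reactions of this class counted, a gap moves by 0.8 kcal/mol in the median where a barrier moves by 2.5 kcal/mol (sizes alone), and by 1.1 kcal/mol or less in eight pairs of ten; of the 57 pairs whose gap is called at B3LYP/def2-SVP, the order is kept at B3LYP-D3(BJ)/def2-SVP by 52, turned round by none and too close to call for 5; this pair is one of those counted. When a further pair of the class is taken up, what the gap is at B3LYP/def2-SVP serves as the estimate at B3LYP-D3(BJ)/def2-SVP, and 1.1 kcal/mol is what eight of ten keep within; a barrier by itself moves by 2.5 kcal/mol in the median, at least twice as far as a gap (0.8 kcal/mol); what is counted is how the change of level carries through a pair, not the error of either level. With 2.0 kcal/mol, the move of this pair's gap lies beyond the 1.1 kcal/mol that eight of ten keep; the pair's order, called at B3LYP/def2-SVP, comes too close to call at B3LYP-D3(BJ)/def2-SVP.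

How often such an estimate holds was counted on some computed cases of the class; for further cases it may hold less often.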